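Start with the drawing, and you will see two partners in the first member: the nitrone `C1C[N+:2]([O-:6])=[CH:8]C1` and the alkene `CO[C:5](C)=[CH2:3]`. In the nitrone, C8 carries one hydrogen and is doubly bonded to N2, and N2 carries O6. In the alkene, C3 is a bare methylene end, while C5 carries a methyl group and a methoxy group. Now swap one thing. The second member uses the alkene `C[C:5](CO)=[CH2:3]`, where C5 carries the same methyl group and a hydroxymethyl group. The nitrone stays as it was.

Where does the change sit? Directly on a reacting atom. Look at the whole reaction: `C1C[N+:2]([O-:6])=[CH:8]C1.CO[C:5](C)=[CH2:3]>>CO[C@@:5]1(C)[C@H:8]2CCC[N:2]2[O:6][CH2:3]1`. C8-C5 forms and O6-C3 forms, C8-N2 drops to a single bond, and C5-C3 drops to a single bond. A second ring closes, of five atoms: N2, O6, C3, C5 and C8.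

What would you forecast from the drawings alone? The forecaster reasoned that the methoxy group would send density to C3 and leave C5 poor in it. It reasoned that O6 would then meet a carbon already rich in density, and that the methoxy group's push would be wasted on this orientation. The forecaster expected the hydroxymethyl group to perturb the alkene only weakly. It also thought the hydroxyl could turn toward O6 and steady the transition state. The forecaster concluded that the hydroxymethyl member would have the lower barrier, and that the gap could be put at a definite figure.

Unless the sentence names something else, read every energy as electronic energy at ωB97M-V/def2-TZVP on geometries from B3LYP-D3(BJ)/def2-SVP in the gas phase and every barrier as measured from the separated molecules. The blind forecast that the hydroxymethyl member would have the lower barrier holds: the barrier in electronic energy above the separated molecules at ωB97M-V/def2-TZVP//B3LYP-D3(BJ)/def2-SVP in the gas phase for the methoxy member, 20.6 kcal/mol, is higher than that for the hydroxymethyl member, 16.0 kcal/mol. On the size of the gap, the blind forecast of 3.0 kcal/mol for the gap by which the hydroxymethyl member would lie below the other, both barriers taken in electronic energy above the separated molecules at ωB97M-V/def2-TZVP//B3LYP-D3(BJ)/def2-SVP in the gas phase, came out 1.6 kcal/mol too small, which counts as a hit. Going from the methoxy group on C5 to the hydroxymethyl group, the barrier in electronic energy above the separated molecules at ωB97M-V/def2-TZVP//B3LYP-D3(BJ)/def2-SVP in the gas phase of the hydroxymethyl member lies 4.6 kcal/mol below that of the methoxy member.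

Now open each transition state. Charges are IAO charges and bond orders are Wiberg bond orders in the IAO basis, at B3LYP-D3(BJ)/def2-SVP. C5 carries the changed group, and C8-C5 is the bond to ask about, then O6-C3. The two members are about the same in the share of its change in bond order that C8-C5 has made, the share of its change in bond order that O6-C3 has made, the charge on C8 and the charge on O6, all at the transition state. At the transition state of the hydroxymethyl member, O6-C3 and C8-C5 are about equally far along. The transition state is central in both members.

What does differ? Look at the two alkene carbons, taking C5 to begin with. The charge on C5 at the transition state of the hydroxymethyl member, -0.06 e, is more negative than that at the transition state of the methoxy member, 0.14 e. At the methylene end, the charge on C3 at the transition state of the methoxy member, -0.25 e, is more negative than that at the transition state of the hydroxymethyl member, -0.22 e.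

And where does the step end? The reaction energy in electronic energy between the separate, relaxed molecules of the two sides at ωB97M-V/def2-TZVP//B3LYP-D3(BJ)/def2-SVP in the gas phase for the hydroxymethyl member, -28.5 kcal/mol, is lower than that for the methoxy member, -24.9 kcal/mol.

One more comparison for you to weigh against the gap you have already seen: the barrier in electronic energy above the separated molecules at B3LYP-D3(BJ)/def2-SVP in the gas phase for the hydroxymethyl member, 9.6 kcal/mol, is lower than that for the methoxy member, 15.0 kcal/mol.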